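`[CH:4]#[N+:6][S-:2].C[C:7](C)=[CH:5]c1cccnc1>>C[C:7]1(C)[CH:4]=[N:6][S:2][C@@H:5]1c1cccnc1`

`[CH:4]#[N+:6][S-:2].CN(C)C(=O)[CH:5]=[C:7](C)C>>CN(C)C(=O)[C@@H:5]1[S:2][N:6]=[CH:4][C:7]1(C)C`

The two reactions drawn here belong to one class: read from left to right, each is a 1,3-dipolar cycloaddition of a nitrile sulfide to an alkene.

Only one thing changes between the two drawings: the group on C5, which is a 3-pyridyl group in the 3-pyridyl member and a dimethylcarbamoyl group in the dimethylcarbamoyl member. The nitrile sulfide is the same molecule each time: C4 carries one hydrogen and is triply bonded to N6, N6 carries the formal positive charge, and S2, the terminal atom, carries the formal negative charge. The alkene has its double bond at C7-C5, with two methyl groups on C7, and one hydrogen and the changed group on C5. Two bonds form, C4-C7 and S2-C5, and no pair of bonded atoms comes apart. C7-C5 drops to a single bond, and C4-N6 drops to a double bond. Note for later: the changed group sits directly on a reacting atom, C5, which takes on the bond to S2. Each product is a five-membered ring holding one sulfur, one nitrogen and three carbons. Going round it: S2, N6, C4, C7, C5, then back to S2. The two methyl groups stay on C7, and C5 keeps its hydrogen and the changed group, with a defined configuration as drawn.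

Every barrier below is an electronic energy at B3LYP-D3(BJ)/def2-SVP; the two barriers have the same kind of zero: the separated molecules; one set of geometries, from the gas phase, serves both media; no lower barrier is named where the two lie within 1.0 kcal/mol.

In the gas phase one finds a barrier of 6.2 kcal/mol for the 3-pyridyl member and of 4.6 kcal/mol for the dimethylcarbamoyl member; between the two lies a gap of 1.6 kcal/mol, the dimethylcarbamoyl member being the lower.

In a conductor-like polarizable continuum model of toluene, the 3-pyridyl member has a barrier of 7.4 kcal/mol and the dimethylcarbamoyl member one of 6.1 kcal/mol: the dimethylcarbamoyl member has the lower barrier, by 1.3 kcal/mol.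

Set against the gas phase, the conductor-like model of toluene moves the 3-pyridyl member's barrier by +1.2 kcal/mol and the dimethylcarbamoyl member's by +1.5 kcal/mol; the gap, the dimethylcarbamoyl member's barrier less the 3-pyridyl member's, goes from -1.6 kcal/mol to -1.3 kcal/mol: a move of 0.3 kcal/mol.

Over 529 counted pairs, made of 374 reactions of this class, the median size of a barrier's move is 1.5 kcal/mol, that of a gap's move 0.3 kcal/mol; 0.6 kcal/mol or less is the move of eight gaps in ten; the order that is called in the gas phase, in 285 pairs, stands in the conductor-like model of toluene in 259, is turned round in none and is too close to call in 26; the class's count takes in this pair too.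

Should a further pair of this class come up, the gap in the gas phase carries over to the conductor-like model of toluene as it is, within 0.6 kcal/mol in eight cases of ten; a barrier by itself moves by 1.5 kcal/mol in the median, at least twice as far as a gap (0.3 kcal/mol); these numbers are on the change of medium alone, not on how true the continuum model is.

This pair's own move of the gap, 0.3 kcal/mol, lies within the 0.6 kcal/mol that covers eight cases of ten; the order of the two holds, with the dimethylcarbamoyl member the lower in the gas phase as in the conductor-like model of toluene.

How often such an estimate holds was counted on some computed cases of the class; for further cases it may hold less often.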